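The question: in the step `c1(c(Cl)ccc2n([c:3](nc12)[Cl:7])COC(CO)CO)Cl.C1CCC[NH:5]1>>C1[NH+:5](CCC1)[c:3]1n(c2c(n1)c(Cl)c(Cl)cc2)COC(CO)CO.[Cl-:7]`, which bonds change, what does the transition state look like, and what are the energies of the step?

The substrate is built on a five-membered ring with two nitrogens, fused to a six-membered carbon ring that carries two chlorines. One of the two nitrogens bears a side chain, a methylene joined through oxygen to a carbon with two hydroxymethyl groups; the other nitrogen bears no substituent. C3 is the ring carbon between these two nitrogens, and its one substituent is Cl7. The pyrrolidine is a saturated five-membered ring. Its nitrogen, N5, carries one hydrogen and is bonded to two methylene carbons of the ring.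

Comparing the two sides of the drawing, two bonds change: C3-N5 forms and C3-Cl7 breaks. In the product N5 is bonded to C3, keeps its hydrogen and bears a formal positive charge, and Cl7 is a chloride ion with a formal negative charge. As drawn, the step is an attack by a neutral amine on a chlorine-bearing heteroaryl carbon.

The structures leave these points open. What lengths do C3-N5 and C3-Cl7 have at the saddle point? How high is the barrier, and where does the step finish?

The saddle point shows lengths of 1.83 Å for C3-N5 and 1.82 Å for C3-Cl7 in the transition state. What do the same two bonds measure outside the saddle point? The calculation finds a C3-Cl7 length of 1.71 Å at the reactant end and C3-N5 measuring 1.43 Å at the end of the path.

For the next questions, GFN2-xTB provided both the charges and the Wiberg bond orders. How far has each bond changed at the transition state? That structure carries C3-N5 with a bond order of 0.48 at the saddle and C3-Cl7 with a bond order of 0.87. Which partner gives electrons to the other in that structure? The pyrrolidine has given up charge at the transition state, and the substrate has taken up charge at the transition state.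

Now the energies. For these, the measure is gas-phase electronic energy, from the complex of both partners, except where stated. A neural network potential named OrbMol v2 gave energies and coordinates. What is the barrier? In the calculation, this step has a barrier of 18.1 kcal/mol. Where does the step finish? The calculation finds a reaction energy of -19.6 kcal/mol, between the minima at either end, with the products together as an ion pair. The path was traced from one starting conformer. The potential stands in for ωB97M-V/def2-TZVPD. To agree with DFT on steps of this kind, the energy of the saddle point was lowered by three tenths of a kcal/mol.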